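Notes to self on the cycloaddition of `COC(=O)[CH:3]=[N+:6]=[N-:4]` with `N#C[C:2]#[C:8]C#N`, giving `COC(=O)[C@@H:3]1[N:6]=[N:4][C:8](C#N)=[C:2]1C#N`.

Start with what sits where. C3 carries one hydrogen and the methyl ester group, and it is joined to N6, which bears the formal positive charge; N4 is the terminal nitrogen with the formal negative charge. In the other molecule, C2 and C8 are the two carbons of the central triple bond, and each of them carries a cyano group. That alkyne is symmetric as drawn, so there is no question of which end meets which.

To reach the product, C3-C2 forms and N4-C8 forms. C3-N6 drops to a single bond. C2-C8, drawn triple in the alkyne, is drawn double in the product. The product as drawn holds a five-membered ring, with C3 now a stereocentre bearing hydrogen and the ester group. At the saddle point the reacting atoms form a ring of five atoms, with the ester carbonyl group s-cis to the C3-N6 bond.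

Convention for every energy below: barriers are counted from the separated molecules; unless something else is named they are given in electronic energy, in the gas phase, at B3LYP-D3(BJ)/def2-SVP. That is also the level at which the saddle point and the minima on both sides were optimised; every other level is a single point on those geometries.

Open questions. What does going to each of the other levels do to the barrier? And what does the dispersion term contribute?

Dispersion to begin with: at B3LYP-D3(BJ)/def2-SVP, in electronic energy, the D3(BJ) dispersion term lowers the barrier, counted from the separated molecules, by 7.4 kcal/mol.

Now the other levels, one after another. For the M06-2X pair, in electronic energy in the gas phase, the change from B3LYP-D3(BJ)/def2-SVP to M06-2X/6-311+G(d,p)//B3LYP-D3(BJ)/def2-SVP raises the barrier, counted from the separated molecules, by 2.7 kcal/mol. With the other basis set, in electronic energy in the gas phase, the change from B3LYP-D3(BJ)/def2-SVP to M06-2X/def2-TZVP//B3LYP-D3(BJ)/def2-SVP raises the barrier, counted from the separated molecules, by 4.5 kcal/mol.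

For the ωB97X-D pair, in electronic energy in the gas phase, the change from B3LYP-D3(BJ)/def2-SVP to ωB97X-D/6-311+G(d,p)//B3LYP-D3(BJ)/def2-SVP raises the barrier, counted from the separated molecules, by 3.7 kcal/mol. Finally, in electronic energy in the gas phase, the change from B3LYP-D3(BJ)/def2-SVP to ωB97X-D/def2-SVP//B3LYP-D3(BJ)/def2-SVP raises the barrier, counted from the separated molecules, by 2.4 kcal/mol.

How high is the barrier itself at each level? Written out for this one saddle point, with the saddle point and the minima on both sides kept as optimised at B3LYP-D3(BJ)/def2-SVP, the barrier in electronic energy above the separated molecules in the gas phase comes to 11.2 kcal/mol at B3LYP-D3(BJ)/def2-SVP, 18.6 kcal/mol at B3LYP/def2-SVP, 13.9 kcal/mol at M06-2X/6-311+G(d,p), 15.7 kcal/mol at M06-2X/def2-TZVP, 14.9 kcal/mol at ωB97X-D/6-311+G(d,p) and 13.6 kcal/mol at ωB97X-D/def2-SVP.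

Reaction energies get their own paragraph, only the ones I want at hand. For the geometry's own level the computed value is a -39.6 kcal/mol reaction energy in electronic energy between the separate, relaxed molecules of the two sides at B3LYP-D3(BJ)/def2-SVP in the gas phase. Leaving out the dispersion term, the calculation gives a -32.8 kcal/mol reaction energy in electronic energy between the separate, relaxed molecules of the two sides at B3LYP/def2-SVP//B3LYP-D3(BJ)/def2-SVP in the gas phase. The M06-2X single points yield a -42.2 kcal/mol reaction energy in electronic energy between the separate, relaxed molecules of the two sides at M06-2X/6-311+G(d,p)//B3LYP-D3(BJ)/def2-SVP in the gas phase and a -39.8 kcal/mol reaction energy in electronic energy between the separate, relaxed molecules of the two sides at M06-2X/def2-TZVP//B3LYP-D3(BJ)/def2-SVP in the gas phase. The ωB97X-D single points come out as a -44.7 kcal/mol reaction energy in electronic energy between the separate, relaxed molecules of the two sides at ωB97X-D/6-311+G(d,p)//B3LYP-D3(BJ)/def2-SVP in the gas phase and a -47.1 kcal/mol reaction energy in electronic energy between the separate, relaxed molecules of the two sides at ωB97X-D/def2-SVP//B3LYP-D3(BJ)/def2-SVP in the gas phase.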